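An azide group and a phenoxy group sit on neighbouring carbons of a pyridine ring, and the step is drawn as `c1ccc(Oc2ccc[n:9][c:6]2[N:8]=[N+:4]=[N-:3])cc1>>c1ccc(Oc2ccc[n:9]3[n:3][n:4][n:8][c:6]23)cc1`. The step drawn here, read from left to right, is an azide-tetrazole ring closure.

The azide group is attached to the ring through N8, and the carbon that bears it, C6, is bonded directly to the ring nitrogen N9. The group is a chain of three nitrogens, N8, N4 and N3, drawn with cumulated double bonds. N4 bears the formal positive charge and the terminal atom N3 bears the formal negative charge. In the reactant, N9 has two ring bonds and bears no substituent: one bond runs to C6 and the other to a ring carbon that carries hydrogen. On its other side, C6 is bonded to the carbon that bears the phenoxy oxygen, and that oxygen joins the pyridine ring to an unsubstituted phenyl ring. The three remaining ring carbons each carry hydrogen. Reactant and product are isomers: no atom leaves and none is added.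

The new bond N9-N3 forms between the ring nitrogen and the terminal azide nitrogen, so a five-membered ring of N9, N3, N4, N8 and C6 closes. This tetrazole ring shares C6 and N9 with the six-membered ring. C6-N8 gains double-bond character. N9 now bears three bonds within the fused ring system, and the drawn product carries no formal charges. The phenoxy group stays on the carbon next to C6.

Gas phase, electronic energies, barriers from the reactant at its lowest located minimum; the geometries come from B3LYP-D3(BJ)/def2-SVP. The barrier of this step: 20.6 kcal/mol at B3LYP-D3(BJ)/def2-SVP; 20.3 kcal/mol at ωB97M-V/def2-TZVP; the move, -0.3 kcal/mol. That move has a median of -0.4 kcal/mol in its class (355 steps computed alike) and runs from -1.0 kcal/mol to +0.8 kcal/mol in eight of ten: this step lies inside that span. A small median move, -0.4 kcal/mol: on a next step of this class computed alike allow for 1.2 kcal/mol around the barrier at B3LYP-D3(BJ)/def2-SVP with the median added: so near the sum came to the barrier at ωB97M-V/def2-TZVP in eight of ten or more of these steps. For this step too the sum came within the allowance: 20.2 kcal/mol, 0.1 kcal/mol from its barrier at ωB97M-V/def2-TZVP.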